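Two groups stand out in `C=[C:3]([CH:5]=O)/[C:8](C)=[N:9]/N>>C=[C:3]=[C:8](C)[N:9](N)[CH:5]=O`: the formyl group on C3 and the amino group on N9. A class means here the same pattern of bonds that form, break or change their order, between the same elements; its members are steps of two public data sets, computed anew.

Reading the reactant `C=[C:3]([CH:5]=O)/[C:8](C)=[N:9]/N` from one end, a methylene end is double-bonded to C3. C3 has no hydrogen; its other two neighbours are C5, the formyl carbon, and C8. C5 bears one hydrogen and a doubly bonded oxygen. C8 bears a methyl group and is double-bonded to N9, and N9 is single-bonded to the nitrogen of the amino group. To me that is the hydrazone of a methyl ketone, with an aldehyde on the alkene carbon next door.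

In this step the formyl group changes its address: it leaves carbon and lands on nitrogen, passing between the two atoms on either side of C8. C3-C5 breaks. C5-N9 forms. C8-C3 rises to a double bond, and C8-N9 drops to a single bond. At the saddle point C3, C5, N9 and C8 form a ring of four atoms. No hydrogen changes place, and the carbon-oxygen double bond, the methyl group and the nitrogen-nitrogen bond stay as drawn. Neither side carries a formal charge.

What is new in the product `C=[C:3]=[C:8](C)[N:9](N)[CH:5]=O` is the allene: the methylene carbon, C3 and C8 stand in a row joined by two double bonds, and C3 bears no other group. N9 now holds three single bonds, to C8, to the formyl carbon C5 and to the amino nitrogen.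

Counted from the minimum at the reactant end of the path: electronic energies, gas phase, geometries from B3LYP-D3(BJ)/def2-SVP throughout. At B3LYP/def2-SVP this step's barrier is 55.5 kcal/mol, at B3LYP-D3(BJ)/def2-SVP 55.7 kcal/mol: a move by +0.2 kcal/mol. That move has a median of -0.1 kcal/mol in its class (282 steps computed alike) and runs from -0.8 kcal/mol to +0.5 kcal/mol in eight of ten: this step lies inside that span. A small median move, -0.1 kcal/mol: what counts on a next step of this class computed alike is the allowance, 0.7 kcal/mol around the barrier at B3LYP/def2-SVP with the median added: it held in eight of ten or more of these steps. For this step the sum is 55.4 kcal/mol and the barrier at B3LYP-D3(BJ)/def2-SVP 55.7 kcal/mol: 0.3 kcal/mol apart, within the allowance; without the median added the miss is 0.2 kcal/mol; this step is one of the 282 steps counted.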